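The question is how high the barrier of `c1(ccccc1)C#Cc1cc2c(n(C)cn2)[n:9]c1.CNC([CH2:8][Cl:6])=O>>[CH2:8](C(NC)=O)[n+:9]1cc(C#Cc2ccccc2)cc2ncn(c21)C.[Cl-:6]` is and how long the two changing bonds are at the transition state.

On seeing the structures the forecaster thought that two neutral partners would become an ion pair, and that this separation of charge would be costly. The ring nitrogen N9 was expected to attack C8 from the back with its lone pair. The forecaster reasoned that the neighbouring amide carbonyl should ease this attack. The amide hydrogen might also help the departing chloride. The forecaster argued that the methylated imidazole nitrogen should make N9 a fairly good nucleophile. The alkyne substituent was thought to reduce that nucleophilicity slightly. The forecaster assumed that reactants bound firmly to each other would raise the barrier. The forecaster concluded that the barrier should lie below that of an unactivated alkyl chloride. At the saddle point C8-Cl6 should be stretched beyond its normal length, and N9-C8 should be substantially formed. The forecaster reasoned that the activated electrophile should make this structure a little less late than in simple methyl cases.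

The drawn structures show what must change. N9 belongs to the six-membered ring of the substrate, and C8 carries Cl6 and the amide carbonyl carbon. N9-C8 forms and C8-Cl6 breaks, which leaves a positive charge on N9 in the product and a separate chloride.

In kind, the step is a displacement of halide from an alkyl halide by a pyridine-type nitrogen.

The energies and coordinates were computed with a neural network potential named OrbMol v2.

Throughout, the zero is the complex of both partners, with gas-phase electronic energy, where nothing else is named.

The height of the climb comes first. The calculation yields a barrier of 37.1 kcal/mol. The blind forecast of 25.0 kcal/mol for the barrier was 12.1 kcal/mol too low. The path was followed from a single starting conformer.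

Now the two bonds. The charges and the Wiberg bond orders are those of GFN2-xTB. The saddle point shows an N9-C8 bond order of 0.41 at the saddle and a C8-Cl6 bond order of 0.44.

The lengths come next, beginning with the bond that breaks. The reactant side has C8-Cl6 of length 1.79 Å at the reactant end of the path, and the saddle point has C8-Cl6 measuring 2.37 Å in the transition state. The forecast of 2.30 Å for C8-Cl6 turned out 0.07 Å too short.

Turning to the bond that forms, the product side has N9-C8 of length 1.47 Å at the product end, and the saddle point has N9-C8 of length 1.94 Å in the transition state. The guess of 2.00 Å for N9-C8 was 0.06 Å too long. The potential approximates ωB97M-V in def2-TZVPD.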